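What happens to the atoms in this step, and how does its barrier stand among the steps that change the same bonds?

Take the step as drawn, `C=[C:3]([CH:8]=O)/[CH:7]=[C:2](/N)[CH3:1]>>C=[C:3]=[CH:7][C:2](N)=[CH2:1].O=[CH2:8]`: C3 carries a formyl group and a terminal methylene group, while C2 carries an amino group and the methyl carbon C1. The bonds that change in this step: a carbon-hydrogen bond forms, a carbon-carbon bond breaks, a carbon-hydrogen bond breaks, two carbon-carbon single bonds become double bonds and a carbon-carbon double bond becomes a single bond; the members of its class, steps that start from one molecule, drawn from two public data sets and recomputed here, share this pattern. The sorting looks at the changing bonds and at which of them share an atom, at nothing beyond in the molecule; the members hold up to 9 non-hydrogen atoms.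

The reactant is one open-chain molecule with no ring, and its carbon backbone runs C1, C2, C7, C3, C8. One of its carbon-carbon double bonds joins C3 to the unlabelled methylene carbon, and the other joins C7 to C2. C7 bears one hydrogen. C8, the formyl carbon, bears one hydrogen and the carbonyl oxygen. H1 is one of the three hydrogens on C1.

Now follow the changes. C1-H1 breaks and C8-H1 forms, which hands H1 over to the formyl carbon. C3-C8 breaks, which detaches that formyl carbon from the chain. C1-C2 rises to a double bond, C2-C7 drops to a single bond, and C3-C7 rises to a double bond. At the saddle point the reacting atoms form a ring of six atoms, H1 included.

Two molecules result. One is formaldehyde, whose carbon C8 now bears the former H1. The other is an allene, in which C3 now bears two double bonds and C1 is a methylene end on C2.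

The two barriers are taken from the minimum at the reactant end of the path; one level serves throughout, B3LYP-D3(BJ)/def2-SVP, for geometries and harmonic frequencies too; free energies are for an ideal gas at 1 atm, 298.15 K; in this class one molecule passes through the saddle point. From electronic to Gibbs free energy a barrier adds three changes: zero-point energy, thermal enthalpy, and entropy times minus the temperature. This step has an electronic barrier of 68.4 kcal/mol; in free energy it stands at 65.2 kcal/mol: a correction of -3.2 kcal/mol. 30 of this class's steps give a median correction of -4.2 kcal/mol; their middle four fifths span -5.5 kcal/mol to -2.7 kcal/mol; the step told here lies inside that range. An estimate for a further step of the class: its electronic barrier with 4.2 kcal/mol taken off, give or take 1.5 kcal/mol; at least four counted steps in five bear that out. 68.4 kcal/mol less 4.2 kcal/mol leaves 64.2 kcal/mol; computed: 65.2 kcal/mol; the gap, 1.0 kcal/mol, lies inside the margin.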